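What changes between the two sides of this step?

Start with the groups at the reacting atoms. In `CC(C)(F)[C:3]#[CH:4]`, C3 carries a carbon bearing fluorine and two methyl groups, and C4 carries one hydrogen. In `C[S:2][OH:6]`, S2 carries a methyl group and O6, and O6 carries H6. The right side is one molecule, `CC(C)(F)[C:3](=[CH2:4])[S@:2](C)=[O:6]`. As drawn, from left to right, this step is a syn addition of a sulfenic acid to an alkyne over five centres, giving the vinyl sulfoxide.

Two bonds are new and one is gone. C3-S2 forms, joining the sulfur to the carbon that carries the fluorine-bearing group. H6 passes from O6 to C4: O6-H6 breaks and C4-H6 forms, and C4 becomes a methylene end with two hydrogens. C4-C3 is drawn triple on the left and double on the right. The sulfur-oxygen link is drawn single on the left and double on the right, and O6 carries no hydrogen there. S2 is bonded to its methyl group, O6 and C3, and is drawn with a defined configuration.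

All energies are electronic energies in the gas phase; one set of geometries, optimised at B3LYP-D3(BJ)/def2-SVP, serves both levels; reaction energies are differences between the separate, relaxed molecules of the two sides. From B3LYP-D3(BJ)/def2-SVP to B3LYP-D3(BJ)/def2-TZVP this step's reaction energy goes from -29.9 kcal/mol to -34.3 kcal/mol: a shift of -4.4 kcal/mol. In this class, with 339 steps counted, the median shift is -6.0 kcal/mol and eight of ten fall between -6.6 kcal/mol and -4.5 kcal/mol; this step is among those counted and lies over that span. For a further step in this class, the class's rule gives that step's reaction energy at B3LYP-D3(BJ)/def2-TZVP as the one at B3LYP-D3(BJ)/def2-SVP less 6.0 kcal/mol; 1.5 kcal/mol is the margin, that span's farthest reach from its median; that margin is on the change of level alone. For this step the rule yields -29.9 kcal/mol less 6.0 kcal/mol, that is -35.9 kcal/mol; the calculation at B3LYP-D3(BJ)/def2-TZVP has -34.3 kcal/mol, 1.6 kcal/mol away, outside the margin; the rule aside, 4.4 kcal/mol separates the value at B3LYP-D3(BJ)/def2-SVP from the value at B3LYP-D3(BJ)/def2-TZVP.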